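A carbonyl carbon flanked by two methylene groups, with a chlorine on each alkene carbon beyond them, stands at and next to the bonds that change: `Cl[C:6]1=[C:5](Cl)[CH2:8][C:9](=[O:2])[CH2:1]1>>[O+:2]#[C-:9].Cl[C:6](=[CH2:1])[C:5](Cl)=[CH2:8]`. The step drawn here, read from left to right, is a cheletropic loss of carbon monoxide from a cyclic ketone to a diene. The reactant is a five-membered ring of carbon atoms: C9 bears O2 and is bonded to C1 and C8, C1 is bonded to C6, C8 to C5, and C6 and C5 share the ring double bond. Two bonds break, C1-C9 and C8-C9. C9 departs with O2 as carbon monoxide, drawn with a triple bond between them, a formal negative charge on C9 and a formal positive charge on O2. The four remaining carbons make up the open-chain diene: C1-C6 rises to a double bond, C5-C8 rises to a double bond, and C6-C5 drops to a single bond. Every barrier here is an electronic energy at B3LYP-D3(BJ)/def2-SVP; every structure stays as optimised in the gas phase; a solvent model changes the energy alone; as its zero a barrier has the reactant at its lowest located minimum. For this step a barrier of 55.7 kcal/mol in the gas phase stands beside one of 57.3 kcal/mol in a conductor-like polarizable continuum model of acetonitrile; that makes a shift of +1.6 kcal/mol. With 453 steps of this class counted, the shifts centre on a median of +1.9 kcal/mol, with eight of ten inside +1.0 kcal/mol to +2.4 kcal/mol; this step belongs to those counted and lies within that span. Turning to a further step of this class, to get the barrier in the conductor-like model of acetonitrile, add 1.9 kcal/mol to the one in the gas phase; the margin that goes with the estimate is 0.9 kcal/mol, the span's greatest distance from the median; the margin takes up the spread of the shift: how near a continuum model comes to a real solvent is another matter. Taking this step as the case, 55.7 kcal/mol plus 1.9 kcal/mol is 57.6 kcal/mol, and the calculation in the conductor-like model of acetonitrile has 57.3 kcal/mol, so that 0.3 kcal/mol lies between the two, inside the margin; the barrier in the gas phase, left as it is, lies 1.6 kcal/mol from the value computed in the conductor-like model of acetonitrile.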